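Two bonds to make and two to break in `c1n[cH:8][n:5][n:3][cH:6]1.c1cncc(C[C:4]#[CH:2])c1>>c1cncc(C[c:4]2[cH:8]nc[cH:6][cH:2]2)c1.[N:3]#[N:5]`: C6-C2 and C8-C4 form, C6-N3 and N5-C8 break. Start with the six-membered ring on the left. C6 and C8 stand across it from each other, linked on one side through N3 and N5 and on the other side through an unlabelled carbon and nitrogen. The alkyne brings C2, which carries one hydrogen, and C4, which carries the methylene link to a pyridine ring. N3 and N5 leave as dinitrogen. The new six-membered ring contains C6, C2, C4 and C8 plus the unlabelled carbon and nitrogen of the starting ring. C4 keeps its methylene link, so the product has two pyridine rings joined through one carbon.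

The saddle point and the minima on both sides were optimised at B3LYP-D3(BJ)/def2-SVP, and every other level named further on is a single point on those geometries. As drawn, from left to right, this step is a Diels-Alder reaction of a triazine or pyridazine with an alkyne in which dinitrogen leaves in the same kinetic step. From the saddle point the path followed at this level leads down to the aromatic ring and dinitrogen; at the bicyclic adduct's geometry, far below the saddle point, it crosses a nearly flat shelf, falling only a little, without stopping at a minimum: on this path cycloaddition and loss of dinitrogen are one step.

A chemist planning this coupling has two questions. How high is the saddle point above the starting molecules? And how far does that number differ from one level to the next?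

The setting, unless another is named: electronic energy, B3LYP-D3(BJ)/def2-SVP, the gas phase, with a barrier measured from the separated molecules. For the height, the calculation gives a barrier that comes to 18.8 kcal/mol in electronic energy above the separated molecules at B3LYP-D3(BJ)/def2-SVP in the gas phase. The reaction as a whole comes with a -99.8 kcal/mol reaction energy in electronic energy between the separate, relaxed molecules of the two sides at B3LYP-D3(BJ)/def2-SVP in the gas phase.

Now the single points, one at a time. The first of them carries a barrier that comes to 18.2 kcal/mol in electronic energy above the separated molecules at PBE0-D3(BJ)/def2-TZVP//B3LYP-D3(BJ)/def2-SVP in the gas phase. For the reaction as a whole, the figure is a -99.6 kcal/mol reaction energy in electronic energy between the separate, relaxed molecules of the two sides at PBE0-D3(BJ)/def2-TZVP//B3LYP-D3(BJ)/def2-SVP in the gas phase. Set against B3LYP-D3(BJ)/def2-SVP, PBE0-D3(BJ)/def2-TZVP//B3LYP-D3(BJ)/def2-SVP moves the barrier, counted from the separated molecules, by 0.6 kcal/mol: the two values count as about the same; both barriers are in electronic energy in the gas phase.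

The remaining two levels share one basis set. Take first a barrier that comes to 21.0 kcal/mol in electronic energy above the separated molecules at M06-2X/6-311+G(d,p)//B3LYP-D3(BJ)/def2-SVP in the gas phase. Beside it stands a -100.5 kcal/mol reaction energy in electronic energy between the separate, relaxed molecules of the two sides at M06-2X/6-311+G(d,p)//B3LYP-D3(BJ)/def2-SVP in the gas phase. Set against B3LYP-D3(BJ)/def2-SVP, M06-2X/6-311+G(d,p)//B3LYP-D3(BJ)/def2-SVP raises the barrier, counted from the separated molecules, by 2.2 kcal/mol; both barriers are in electronic energy in the gas phase.

The last single point carries a barrier that comes to 23.5 kcal/mol in electronic energy above the separated molecules at ωB97X-D/6-311+G(d,p)//B3LYP-D3(BJ)/def2-SVP in the gas phase. Its figure for the reaction as a whole is a -101.0 kcal/mol reaction energy in electronic energy between the separate, relaxed molecules of the two sides at ωB97X-D/6-311+G(d,p)//B3LYP-D3(BJ)/def2-SVP in the gas phase. Set against B3LYP-D3(BJ)/def2-SVP, ωB97X-D/6-311+G(d,p)//B3LYP-D3(BJ)/def2-SVP raises the barrier, counted from the separated molecules, by 4.7 kcal/mol; both barriers are in electronic energy in the gas phase.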